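`[H]/[N:5]=[C:9](/C)N.[OH:1][CH:2]=[CH2:4]`

I start with the ring. Six atoms carry the whole change: O1, C2, C4, C9, N5 and H1. I trace it once round. H1 sits on O1. O1 is bonded to C2. C2 is double-bonded to C4. C4 has to reach C9. C9 is double-bonded to N5. N5 has to take H1, and the ring is closed.

The two molecules are `[H]/[N:5]=[C:9](/C)N` and `[OH:1][CH:2]=[CH2:4]`. The product is `C[C:9](N)([NH2:5])[CH2:4][CH:2]=[O:1]`.

I list the bonds. C9-C4 forms. N5-H1 forms. O1-H1 breaks. Then the drawn multiple bonds shift. C4-C2 drops to a single bond. C2-O1 rises to a double bond. C9-N5 drops to a single bond. That makes six changes in one ring of six atoms.

Now my questions. Does the hydrogen move while the carbon-carbon bond is made, or do these events come apart? Where on the path does the transition state lie? How high is it?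

I fix my terms before any number comes in. Here by bond order is meant the Wiberg bond order in the IAO basis, by charge the IAO charge. For the energies, barriers are counted from the complex of the two partners; unless something else is named they are given in electronic energy, in the gas phase, at B3LYP-D3(BJ)/def2-SVP.

I go to the reactant end of the path. There I want to know where H1 stands between its two neighbours, and what distance separates the two carbon atoms. The calculation gives that at 1% of the stretch of the path in which the bonds change the electronic energy at B3LYP-D3(BJ)/def2-SVP in the gas phase is 13.6 kcal/mol above the complex of the two partners, with C9-C4 at 2.83 Å (bond order 0.02), N5-H1 at 1.54 Å (0.22), O1-H1 at 1.03 Å (0.65).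

I keep my eye on the three bonds. The next thing to settle is the top of the profile. The calculation gives that the transition state comes at 35% of the stretch of the path in which the bonds change. At that place I look at the same three bonds again: at 35% of the stretch of the path in which the bonds change the electronic energy at B3LYP-D3(BJ)/def2-SVP in the gas phase is 24.6 kcal/mol above the complex of the two partners, with C9-C4 at 2.51 Å (bond order 0.24), N5-H1 at 1.07 Å (0.74), O1-H1 at 1.62 Å (0.15).

That is the summit, and I write down its height. The calculation gives a barrier of 24.6 kcal/mol in electronic energy above the complex of the two partners at B3LYP-D3(BJ)/def2-SVP in the gas phase. On the same geometries the second method gives a barrier of 27.6 kcal/mol in electronic energy above the complex of the two partners at ωB97M-V/def2-TZVP//B3LYP-D3(BJ)/def2-SVP in the gas phase.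

Now the sequence. I have two kinds of event in this ring: the transfer of H1 and the joining of the carbon atoms. Which comes when? The calculation gives that along the path N5-H1 changes before C9-C4. For the bond that H1 leaves, along the path O1-H1 changes before C9-C4. Is there a resting place between these events? The calculation gives that the path has a single stage.

What remains is the product end. There I look at the carbon-carbon distance, and I check where H1 has ended up relative to O1. The calculation gives that at 100% of the stretch of the path in which the bonds change the electronic energy at B3LYP-D3(BJ)/def2-SVP in the gas phase is 9.3 kcal/mol above the complex of the two partners, with C9-C4 at 1.68 Å (bond order 0.85), N5-H1 at 1.02 Å (0.90), O1-H1 at 2.11 Å (0.02).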